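Here is the drawing to read: `C[C@@H]1[CH2:7][C@@H:4]1[C@@H:8](C)[OH:6]>>C[C@@H]1[CH2:7][C@@H:8](C)[CH:4]1[OH:6]`. C4 is a carbon of a three-membered ring and carries the side-chain carbon C8. C8 bears a methyl group and the hydroxyl oxygen O6, so the alcohol sits one carbon out from the ring. C7 is the ring's methylene carbon, bonded to C4. The remaining ring carbon, bonded to both C4 and C7, carries the second methyl group and takes no part in the bond changes. On the right of the arrow the ring has four atoms, with the hydroxyl group now on C4 and the methyl-bearing C8 inside the ring. Two bonds form, C8-C7 and O6-C4. Two bonds break, C4-C7 and C8-O6.

From these structures the forecaster reasoned that C7 would swing from C4 to C8 while the hydroxyl group hopped from C8 to C4. It judged such a neutral four-centre reshuffling to be costly. The forecaster thought the move from a three-membered to a four-membered ring would pay back only part of that cost. The forecaster reasoned that the bent bond C4-C7 would be the weak one and would change first. The forecaster argued that the stronger bond C8-O6 would have to stretch, so O6-C4 would form only after the ring bond had rearranged. The forecaster concluded that the path would run in two stages with the oxygen shift as a second phase. A single saddle was expected to sit in the middle of the overall change.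

Now to the calculation. Energies are given in electronic energy at B3LYP-D3(BJ)/def2-SVP in the gas phase, unless something else is named, and a barrier is counted from the minimum at the reactant end of the path. The bond orders are of Wiberg's kind, in the IAO basis. Look at the two bonds that break, C4-C7 and C8-O6. In the calculation, at 2% of the stretch of the path in which the bonds change the electronic energy at B3LYP-D3(BJ)/def2-SVP in the gas phase is 33.3 kcal/mol above the minimum at the reactant end of the path, with C8-C7 at 2.56 Å (bond order 0.01), O6-C4 at 2.27 Å (0.02), C4-C7 at 1.60 Å (0.90), C8-O6 at 1.77 Å (0.82).

Where does the transition state lie? The transition state lies at 50% of the stretch of the path in which the bonds change. Now look at the two new bonds, O6-C4 and C8-C7. At 50% of the stretch of the path in which the bonds change the electronic energy at B3LYP-D3(BJ)/def2-SVP in the gas phase is 89.3 kcal/mol above the minimum at the reactant end of the path, with C8-C7 at 2.41 Å (bond order 0.32), O6-C4 at 1.94 Å (0.36), C4-C7 at 2.00 Å (0.33), C8-O6 at 2.13 Å (0.30). The point at 50% of that stretch is not the path's end: its energy stands 93.4 kcal/mol above the minimum at the product end of the path. The calculation gives a -4.1 kcal/mol reaction energy in electronic energy between the minima at the two ends of the path at B3LYP-D3(BJ)/def2-SVP in the gas phase.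

How high is the climb? The calculation arrives at a barrier of 94.1 kcal/mol in electronic energy above the minimum at the reactant end of the path at ωB97M-V/def2-TZVP//B3LYP-D3(BJ)/def2-SVP in the gas phase. Beside it stands a barrier of 89.3 kcal/mol in electronic energy above the minimum at the reactant end of the path at B3LYP-D3(BJ)/def2-SVP in the gas phase. The blind forecast of 58.0 kcal/mol for the barrier in electronic energy above the minimum at the reactant end of the path at B3LYP-D3(BJ)/def2-SVP in the gas phase lies 31.3 kcal/mol under the calculated value.

Do the bonds change together or one after the other? Along the path C8-O6 changes before O6-C4. C8-O6 is half changed at 37% of the stretch of the path in which the bonds change, and O6-C4 is half changed at 59% of that stretch. On C4-C7 and O6-C4, the blind forecast that C4-C7 would change before O6-C4 along the path has the numbers leaning for it: the bond orders at the transition state put C4-C7 ahead, though its lead is not wide enough on every measure for a firm call. The forecast that the path would run in two stages does not hold: the path runs in one stage. As for the saddle point, the blind forecast that the transition state would be central holds: the four forming and breaking bonds have made 51% of their change in bond order at the transition state, on average: by that measure (under 40% early, over 60% late) it is central; where it lies on the way, in per cent of the stretch, is another measure.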